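Notes on this step, for later: `CC(C)[C@@]1(C)C[C@H:5]2[C:7](=O)[O:2][C@@H:1]1[CH:9]=[CH:3]2>>O=[C:7]=[O:2].CC(C)[C@@]1(C)C[CH:5]=[CH:3][CH:9]=[CH:1]1`. Bonds to make and break, by label: C5-C7 breaks and C1-O2 breaks, and no new bond appears between atoms that started apart. The reactant is the bicycle `CC(C)[C@@]1(C)C[C@@H]2C=C[C@H]1OC2=O`; the products are `O=C=O` and the cyclohexadiene `CC(C)[C@]1(C)C=CC=CC1`. The step drawn here, read from left to right, is a retro-Diels-Alder loss of carbon dioxide from the bicyclic adduct of a 2-pyrone and an alkene.

Reading the bicycle: C1 and C5 are the bridgeheads, each with one hydrogen, and three two-atom bridges join them. One bridge is the cyclic ester, running from C1 through O2 and C7 to C5, with C7 bearing the carbonyl oxygen. Another is the alkene, running from C1 through C9 and C3 to C5. The remaining bridge is saturated: C1 is bonded to a quaternary carbon, that carbon to a methylene, and the methylene to C5. Any two bridges make a six-membered ring, so the drawing holds three such rings.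

The ester bridge is what departs. Cutting C5-C7 and C1-O2 frees C7 and O2 as one unit, still joined to each other, with C7 keeping its carbonyl oxygen. O2-C7 rises to a double bond, and that unit is carbon dioxide. In the ring that stays, C5-C3 rises to a double bond, C9-C1 rises to a double bond, and C3-C9 drops to a single bond. C1, C9, C3 and C5 end as a conjugated diene inside a six-membered ring.

Now what sits at the reacting atoms. C1 carries O2 and a hydrogen, and its ring neighbour is the quaternary carbon, which bears a methyl group and an isopropyl group. C5 carries a hydrogen, and its ring neighbour is the methylene. C3 and C9 each carry one hydrogen. As drawn, the two ends of the departing bridge differ: C5-C7 is a carbon-carbon bond at the methylene side, and C1-O2 is a carbon-oxygen bond at the quaternary side. The quaternary carbon and the methylene end as the two saturated ring atoms of the product.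

At B3LYP-D3(BJ)/def2-SVP in the gas phase: electronic energies, counted from the minimum at the reactant end of the path; a bond's progress is the share made of its change in Wiberg bond order between the path's two ends. The barrier comes to 32.6 kcal/mol, the reaction energy to -7.2 kcal/mol. The saddle point has C5-C7 at 1.79 Å (bond order 0.59) and C1-O2 at 2.23 Å (bond order 0.25). At the saddle point the two breaking bonds have come 55% of their way on the mean; its class, 246 steps computed alike, has a median of 54%, with eight of ten from 53% to 55%: this step lies at the upper edge of that span, within a point of its end. These steps split at their median reaction energy, -9.5 kcal/mol: the more downhill half has its saddle points at a median of 54%, the other half at 54%: within a point of each other: in this class the two halves do not part; this step is of the less downhill half. Three classes, computed alike and ordered by their median reaction energies, each with that median and, behind it, the median of how far the bonds have come at its saddle points: a diimide reduction of an alkene, 231 steps: -71.4 kcal/mol, 21%; this step's class, 246 steps: -9.5 kcal/mol, 54%; an electrocyclic ring opening of a cyclobutenone to a vinylketene, 709 steps: -1.0 kcal/mol, 59%. In 0 of every 100 steps of this step's class the bond that stands in C5-C7's place is further along at the saddle point than the one in C1-O2's, in 100 the other way round; in 0 the two are level or no call can be made; in this step C1-O2 is the further along. In this step's class the bonds have come within one point of the class's median in eight of ten or more of the steps: so much to allow for on a next step of the class. B3LYP-D3(BJ)/def2-SVP puts this step's barrier too low: on the same geometries ωB97M-V/def2-TZVP gives 39.7 kcal/mol.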